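I look at what is drawn: `C/[CH:8]=[N+:2](/C)[O-:3].C[C:7](C)=[N:1]C(F)(F)F>>C[C@@H:8]1[N:2](C)[O:3][N:1](C(F)(F)F)[C:7]1(C)C`. C8 carries one methyl group and a hydrogen. N2, its neighbour, carries a methyl group and O3, and O3 bears the formal negative charge. C7 carries two methyl groups. N1 carries the trifluoromethyl group.

As drawn, from left to right, this step is a 1,3-dipolar cycloaddition of a nitrone to an imine. This way round is computed here as a rival to the other one; whether partners of these two kinds take it in an experiment is not said here.

Now the bonds. C8-C7 forms and O3-N1 forms, so a ring of five atoms closes. C8-N2 drops to a single bond, and C7-N1 drops to a single bond. The transition state is exo.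

How high is its barrier? Which kind of energy do I quote, and from which zero do I count? I settle the convention: energies are given in electronic energy at ωB97M-V/def2-TZVP//B3LYP-D3(BJ)/def2-SVP in the gas phase, unless something else is named, and a barrier is counted from the separated molecules.

I begin with the bare electronic energy, and the calculation gives a barrier in electronic energy above the separated molecules at ωB97M-V/def2-TZVP//B3LYP-D3(BJ)/def2-SVP in the gas phase that comes to 28.4 kcal/mol. Now I take zero-point energy, and the step has a barrier in electronic energy with zero-point energy above the separated molecules at ωB97M-V/def2-TZVP//B3LYP-D3(BJ)/def2-SVP in the gas phase that comes to 30.8 kcal/mol.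

Enthalpy is my next stop. The enthalpy of activation is the difference in enthalpy between the transition state and its starting point. For this step I get a barrier in enthalpy above the separated molecules at ωB97M-V/def2-TZVP//B3LYP-D3(BJ)/def2-SVP in the gas phase that comes to 29.6 kcal/mol.

Free energy comes next, and I write down a barrier in free energy (harmonic, 1 atm) above the separated molecules at ωB97M-V/def2-TZVP//B3LYP-D3(BJ)/def2-SVP in the gas phase that comes to 45.8 kcal/mol. I treat the low modes, and I have a barrier in free energy (low modes after Grimme, 1 atm) above the separated molecules at ωB97M-V/def2-TZVP//B3LYP-D3(BJ)/def2-SVP in the gas phase that comes to 45.8 kcal/mol. Then I switch the standard state. The harmonic treatment now stands at a barrier in free energy (harmonic, 1 M) above the separated molecules at ωB97M-V/def2-TZVP//B3LYP-D3(BJ)/def2-SVP in the gas phase that comes to 43.9 kcal/mol. The low-mode treatment stands at a barrier in free energy (low modes after Grimme, 1 M) above the separated molecules at ωB97M-V/def2-TZVP//B3LYP-D3(BJ)/def2-SVP in the gas phase that comes to 43.9 kcal/mol.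

Now the zero. The two partners can form a complex, and I can start the count there. From that minimum, I note a barrier in electronic energy above the complex of the two partners at ωB97M-V/def2-TZVP//B3LYP-D3(BJ)/def2-SVP in the gas phase that comes to 32.5 kcal/mol. From the same complex, the low-mode treatment gives a barrier in free energy (low modes after Grimme, 1 atm) above the complex of the two partners at ωB97M-V/def2-TZVP//B3LYP-D3(BJ)/def2-SVP in the gas phase that comes to 37.2 kcal/mol.

How far apart do the two zeros lie? Counted from the complex of the two partners the barrier in electronic energy at B3LYP-D3(BJ)/def2-SVP in the gas phase is 7.0 kcal/mol higher than counted from the separated molecules. One caution: in a basis of this size each partner borrows the other's basis functions once the two are close, which lowers the complex and the transition state by a few kcal/mol against the separated molecules (basis-set superposition).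

Where does the step lead?

The step shows a reaction energy of 13.6 kcal/mol in electronic energy between the minima at the two ends of the path at ωB97M-V/def2-TZVP//B3LYP-D3(BJ)/def2-SVP in the gas phase. The step shows a reaction energy of 19.0 kcal/mol in electronic energy between the minima at the two ends of the path at B3LYP-D3(BJ)/def2-SVP in the gas phase.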